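In the step `C=[C:4]1[O:6][C:8](=O)[C@:1]1(C)c1ccccn1>>C=[C:4]=[O:6].C[C:1](c1ccccn1)=[C:8]=O`, what becomes of the bonds C1-C4, C8-O6, C1-C8 and O6-C4?

The step drawn here, read from left to right, is a [2+2] cycloreversion of a 4-alkylidene beta-lactone to two ketenes.

C1-C4 and C8-O6 break; these are two opposite edges of the ring. No new bond joins atoms that were apart in the reactant. C1-C8 rises to a double bond, and O6-C4 rises to a double bond.

The reactant `C=[C:4]1[O:6][C:8](=O)[C@:1]1(C)c1ccccn1` is a four-membered ring of three carbons and one oxygen. C4 carries an exocyclic methylene group, and O6 is the ring oxygen between C4 and C8. C8 carries the carbonyl oxygen of the lactone. C1 is a drawn stereocentre with a methyl group and a pyridine ring, attached through the carbon next to the ring nitrogen.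

One product is the parent ketene `C=[C:4]=[O:6]`, a chain of the methylene carbon, C4 and O6. The other is the disubstituted ketene `C[C:1](=[C:8]=O)c1ccccn1`, a chain of C1, C8 and the carbonyl oxygen, with the methyl group and the pyridine ring on C1. C1 is a stereocentre in the reactant and is none in this ketene.

Geometries, harmonic frequencies and energies are all computed at B3LYP-D3(BJ)/def2-SVP in the gas phase; in this class one molecule becomes two; both reaction energies are differences between the separate, relaxed molecules of the two sides, product side less reactant side.

This step's reaction energy is 24.7 kcal/mol in electronic energy and 20.1 kcal/mol with zero-point energy: a correction of -4.6 kcal/mol.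

Zero-point energy is what vibrations hold even at absolute zero; two molecules made from one have fewer vibrations together than the one had.

Whatever the class, over 8,144 computed steps in which one molecule becomes two, the largest with 24 non-hydrogen atoms, the median of the corrections is -3.8 kcal/mol and four in five fall between -5.0 kcal/mol and -2.4 kcal/mol; where no class is known, take 3.8 kcal/mol off the electronic reaction energy and keep a margin of 1.4 kcal/mol.

Counting this class alone, 54 steps give a median correction of -4.9 kcal/mol, four in five between -5.3 kcal/mol and -4.5 kcal/mol; this step lies inside that range.

Knowing the class sharpens the estimate: take 4.9 kcal/mol off the electronic reaction energy of a further step to reach the one with zero-point energy, margin 0.4 kcal/mol, that range's farthest reach from its median; neither margin says how accurate a reaction energy is at this level: each measures the spread of the correction.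

Worked on this step, the rule by the count of molecules gives 20.9 kcal/mol; computed: 20.1 kcal/mol; 0.8 kcal/mol apart, inside the count's margin of 1.4 kcal/mol.

The class's rule on this step: 24.7 kcal/mol less 4.9 kcal/mol gives 19.8 kcal/mol, 0.3 kcal/mol from the computed 20.1 kcal/mol, inside the class's margin of 0.4 kcal/mol; on this step the class's rule is the closer of the two.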